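`C[C:1](C)=[S+:9][O-:6].C[C:2]#[C:5]c1ccccc1Cl`

Two methyl groups sit on C1 of the sulfine `C[C:1](C)=[S+:9][O-:6]`, the carbon doubly bonded to S9, and S9 carries the oxygen O6. In the alkyne `C[C:2]#[C:5]c1ccccc1Cl`, C2 bears a methyl group and C5 bears a phenyl ring with a chlorine atom ortho to the ring carbon attached to C5. The step as drawn is `C[C:1](C)=[S+:9][O-:6].C[C:2]#[C:5]c1ccccc1Cl>>C[C:1]1(C)[S:9][O:6][C:5](c2ccccc2Cl)=[C:2]1C`. The step drawn here, read from left to right, is a 1,3-dipolar cycloaddition of a sulfine (a thiocarbonyl oxide) to an alkyne. The sulfine contributes the three atoms C1, S9 and O6, with a formal positive charge on S9 and a formal negative charge on O6. The alkyne contributes its two carbons C2 and C5, joined by a triple bond. The product `C[C:1]1(C)[S:9][O:6][C:5](c2ccccc2Cl)=[C:2]1C` is a five-membered ring running C1, S9, O6, C5, C2, and it carries no formal charges. Two bonds are new on the product side. C1-C2 forms between the dimethyl-substituted carbon of the sulfine and the methyl-bearing alkyne carbon. O6-C5 forms between the sulfine oxygen and the aryl-bearing alkyne carbon. No bond breaks in the drawing, and no atom leaves. C1-S9 drops to a single bond. C2-C5 is a double bond in the product, the only double bond of the ring. C1 has four single bonds in the product: to its two methyl carbons, to S9 and to C2. Each reaction energy is taken between the separate, relaxed molecules of the two sides; the two levels differ in how the energy is computed, not in the structures: the geometries are those of B3LYP-D3(BJ)/def2-SVP; electronic energies in the gas phase are used throughout. For this step the calculation gives a reaction energy of -54.2 kcal/mol at B3LYP-D3(BJ)/def2-SVP and of -35.8 kcal/mol at B3LYP-D3(BJ)/def2-TZVP; that is a shift of +18.4 kcal/mol. Among the 679 steps counted for this class, the median shift is +19.0 kcal/mol and eight of ten fall between +17.7 kcal/mol and +20.7 kcal/mol; this step is among those counted and lies inside that span. For a further step of this class, add 19.0 kcal/mol to the value at B3LYP-D3(BJ)/def2-SVP, and the result estimates that step's reaction energy at B3LYP-D3(BJ)/def2-TZVP, give or take 1.7 kcal/mol, that span's farthest reach from its median; it is the shift's spread that the margin measures: how near either level comes to the true value is another matter. This step by the rule: -54.2 kcal/mol plus 19.0 kcal/mol comes to -35.2 kcal/mol; at B3LYP-D3(BJ)/def2-TZVP the calculation gives -35.8 kcal/mol; the difference, 0.6 kcal/mol, is inside the margin.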